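Take the step `O=[C:1]=[C:2](Cl)Cl.CC[C:5]#[C:9]C1CCC1>>CC[C:5]1=[C:9](C2CCC2)[C:1](=O)[C:2]1(Cl)Cl` and begin with the bonds. You have to make C2-C5 and C1-C9, and you break nothing outright. Two further bonds change on the way: C2-C1 drops to a single bond, and the triple bond C9-C5 ends up as a double bond. The step drawn here, read from left to right, is a [2+2] cycloaddition of a ketene with an alkyne to a cyclobutenone. Partner A is `O=[C:1]=[C:2](Cl)Cl`, which bears C1 and C2, and partner B is `CC[C:5]#[C:9]C1CCC1`, which bears C5 and C9.

What sits on the reacting atoms? C1 carries the oxygen, C2 carries both chlorines, C5 carries the ethyl group and C9 the cyclobutyl group. The new ring runs from C1 to C9, on to C5, on to C2 and back to C1.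

Now you have your open questions. Which way do electrons move between the partners? Do the two new bonds grow at one pace, and if they do not, which one comes on faster? Where on the path does the saddle point lie?

Start with the electrons. For the frontier orbitals, the gap from the HOMO of partner A to the LUMO of partner B at B3LYP-D3(BJ)/def2-SVP, 7.6 eV, is larger than the gap from the HOMO of partner B to the LUMO of partner A at B3LYP-D3(BJ)/def2-SVP, 4.1 eV.

Now go to the saddle point itself, a structure with a single imaginary frequency of 37i cm-1. How long are the new bonds there? The optimised structure has C2-C5 at 2.75 Å and C1-C9 at 1.69 Å at the transition state. You now need bond orders and charges: the charges are IAO charges and the bond orders are of Wiberg's kind, in the IAO basis, at B3LYP-D3(BJ)/def2-SVP. The two new bonds show a bond order of 0.13 for C2-C5 at the transition state and a bond order of 0.60 for C1-C9. C1-C9 is further along than C2-C5 at the transition state. How far is that on the way to the product? C2-C5 has covered 13% of the way to its product bond order at the transition state, while C1-C9 has covered 58% of the way to its product bond order. What does the motion across the saddle point look like? Of the stretching of the two forming bonds in the imaginary mode, C1-C9 makes up 75%. And the two old bonds, C2-C1 and C9-C5? Here you find a bond order of 1.41 for C2-C1 at the transition state and a bond order of 2.17 for C9-C5.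

Back to the electrons: how much has moved by now? Partner B has given up 0.36 e of charge at the transition state, and partner A has taken up 0.36 e of charge at the transition state. Follow C1 in particular: it goes from a charge of 0.42 e on C1 at the reactant end of the path to a charge of 0.30 e on C1 at the transition state.

Where does all this put the saddle point? On average the two forming bonds stand at 36% of their change in bond order, and the saddle point is early.

Now for the energy. Energies are given in electronic energy at ωB97M-V/def2-TZVP//B3LYP-D3(BJ)/def2-SVP in the gas phase and a barrier is counted from the complex of the two partners, unless something else is named. How high is the climb? The calculation gives a barrier that comes to 15.5 kcal/mol in electronic energy above the complex of the two partners at ωB97M-V/def2-TZVP//B3LYP-D3(BJ)/def2-SVP in the gas phase. And where does the step end? The computed path closes with a -53.2 kcal/mol reaction energy in electronic energy between the minima at the two ends of the path at ωB97M-V/def2-TZVP//B3LYP-D3(BJ)/def2-SVP in the gas phase.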